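Look at the two partners as a synthetic chemist draws them. In `[H]/[N:2]=[CH:8]/O`, C8 carries a hydroxyl group and a double bond to N2, and N2 carries a hydrogen. In `[H]/N=C\[CH2:1][CH:6]=[C:7]=C`, C1 is a methylene carbon that holds H1. It sits between the carbon of an imine group and C6, and C6 is one end of an allene unit whose central carbon is C7.

Comparing these partners with the product `[H]/N=C\[CH:1]=[CH:6]\[C:7](=C)[CH:8]([NH2:2])O`, C8-C7 forms, N2-H1 forms and C1-H1 breaks. C7-C6 drops to a single bond, C6-C1 rises to a double bond, and C8-N2 drops to a single bond. At the saddle point the reacting atoms C1, H1, N2, C8, C7 and C6 form a ring of six atoms.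

The saddle point and the minima on both sides were optimised at B3LYP-D3(BJ)/def2-SVP, and every other level here is a single point on those structures. How high is the barrier at the level that produced the structures? What do the other two levels give for the same step, and how far apart do the numbers lie?

Barriers are counted from the separated molecules; unless something else is named they are given in electronic energy, in the gas phase, at B3LYP-D3(BJ)/def2-SVP. The optimised structures themselves come with a barrier of 25.8 kcal/mol in electronic energy above the separated molecules at B3LYP-D3(BJ)/def2-SVP in the gas phase. The calculation then assigns this step a barrier of 31.8 kcal/mol in electronic energy above the separated molecules at B3LYP/def2-SVP//B3LYP-D3(BJ)/def2-SVP in the gas phase. The remaining single point gives a barrier of 37.2 kcal/mol in electronic energy above the separated molecules at ωB97M-V/def2-TZVP//B3LYP-D3(BJ)/def2-SVP in the gas phase.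

Now for the gaps, taken in the same order. In electronic energy in the gas phase, the change from B3LYP-D3(BJ)/def2-SVP to B3LYP/def2-SVP//B3LYP-D3(BJ)/def2-SVP raises the barrier, counted from the separated molecules, by 6.1 kcal/mol. For the remaining single point, in electronic energy in the gas phase, the change from B3LYP-D3(BJ)/def2-SVP to ωB97M-V/def2-TZVP//B3LYP-D3(BJ)/def2-SVP raises the barrier, counted from the separated molecules, by 11.4 kcal/mol.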